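A: The ring in `[CH3:4][O:3][C@H:7]1CC[C@H:8]1[CH3:5]` has four carbons. C7 carries a methoxy group, made up of O3 and its methyl carbon C4, and the neighbouring ring atom C8 carries a methyl group, C5.

B: So the oxygen sits on C7, and C5 hangs on the ring atom next to it. What is the step?

A: As drawn, it is `C1C[C@H:7]([O:3][CH3:4])[C@@H:8]1[CH3:5]>>[CH4:4].C(C[CH:7]=[O:3])[CH:8]=[CH2:5]`.

B: Which bonds are involved?

A: C4-H5 forms, while C5-H5, C7-C8 and C4-O3 break. C8-C5 rises to a double bond. O3-C7 rises to a double bond as well. On the right stand methane, holding C4 and H5, and an open chain with an aldehyde group at C7 and a terminal alkene at C8 and C5. Going round from C4 we meet O3, C7, C8, C5 and H5, and these reacting atoms form a ring of six atoms at the transition state.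

B: What would one expect from the structures alone?

A: The forecaster expected a very high barrier because the hydrogen would have to reach an alkyl carbon. It reasoned that C4-O3 would change before C7-C8, with C4 pulling away from O3 towards H5. It also expected a late transition state with methane nearly formed. The forecaster concluded that the ring bond would break only in a second phase, and that the path would run in two stages through a single saddle.

B: Which conventions apply to the numbers?

A: What follows is electronic energy at B3LYP-D3(BJ)/def2-SVP in the gas phase wherever nothing else is named, with each barrier counted from the minimum at the reactant end of the path. Throughout, bond orders are Wiberg bond orders in the IAO basis.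

B: Where do C4, H5 and O3 stand near the start of the stretch?

A: At 1% of the stretch of the path in which the bonds change the electronic energy at B3LYP-D3(BJ)/def2-SVP in the gas phase is 51.4 kcal/mol above the minimum at the reactant end of the path, with C4-H5 at 1.88 Å (bond order 0.03), C5-H5 at 1.06 Å (0.92), C7-C8 at 1.59 Å (0.95), C4-O3 at 1.77 Å (0.87).

B: Where does the transition state lie?

A: The transition state comes at 46% of the stretch of the path in which the bonds change.

B: And how high is it?

A: The saddle carries an 88.6 kcal/mol barrier in electronic energy above the minimum at the reactant end of the path at ωB97M-V/def2-TZVP//B3LYP-D3(BJ)/def2-SVP in the gas phase. The path shows an 80.3 kcal/mol barrier in electronic energy above the minimum at the reactant end of the path at B3LYP-D3(BJ)/def2-SVP in the gas phase. The blind forecast of 68.0 kcal/mol for the barrier in electronic energy above the minimum at the reactant end of the path at B3LYP-D3(BJ)/def2-SVP in the gas phase lies 12.3 kcal/mol under the calculated value.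

B: How far have the four bonds moved at that saddle?

A: The blind forecast that the transition state would be late does not hold: the four forming and breaking bonds have made 38% of their change in bond order at the transition state, on average: by that measure (under 40% early, over 60% late) it is early; where it lies on the way, in per cent of the stretch, is another measure.

B: Do the bonds change together or one after the other?

A: The blind forecast that the path would run in two stages does not hold: along the path the bonds change in one stage.

B: How do C4-O3 and C7-C8 compare at the transition state?

A: At the transition state, C7-C8 is less advanced than C4-O3. On their sequence: the blind forecast that C4-O3 would change before C7-C8 along the path has the numbers leaning in its favour: they put C4-O3 ahead, though not by enough on every measure for a firm call.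

B: What do C4-H5 and C5-H5 look like just beyond the saddle?

A: At 50% of the stretch of the path in which the bonds change the electronic energy at B3LYP-D3(BJ)/def2-SVP in the gas phase is 79.5 kcal/mol above the minimum at the reactant end of the path, with C4-H5 at 1.47 Å (bond order 0.40), C5-H5 at 1.26 Å (0.56), C7-C8 at 1.83 Å (0.58), C4-O3 at 2.15 Å (0.32). At 50% of that stretch the path is not yet at its end: the energy there lies 84.2 kcal/mol above the minimum at the product end of the path. The calculation has a reaction energy of -4.7 kcal/mol in electronic energy between the minima at the two ends of the path at B3LYP-D3(BJ)/def2-SVP in the gas phase.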